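Student: What can be said about this barrier before anything is computed for this molecule?

Tutor: Let us take that question at its word and begin with nothing but the drawings. The reactant is `[H]/N=C1/C(=C)[C@@:8]2(C)[CH-:9][N@@H+:6]12`. In it N6, C8 and C9 close a small ring of three atoms. N6 carries a hydrogen and a formal positive charge, C9 carries a hydrogen and a formal negative charge, and C8 carries a methyl group. N6 and C8 belong to a second ring as well, one of four atoms, which also holds the carbon of the imine group and the carbon that bears the exocyclic methylene group. The product is `[H]/N=C1/C(=C)[C:8](C)=[CH:9][NH:6]1`. Compare the two drawings and you see that N6-C8 breaks. C9 stays between its two neighbours, so the two small rings merge into one ring of five atoms. In the product the formal charges are gone, and C8-C9 rises to a double bond. The bond from N6 to C9 is drawn single on both sides, and I leave it there.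

With the change of bonds in hand, we can look for relatives that have already been treated. What makes them relatives, and how many are counted?

The class is defined by the bonds that break and change their bond order (N6-C8 breaks, and C8-C9 and N6-C9 change their bond order), by one reactant molecule and by the RGD1 data set, computed anew at B3LYP-D3(BJ)/def2-SVP; nothing else is shared by rule. The numbers of the class are counted over 33 of the reactions of this class from the RGD1 data set that we have computed anew, drawn by lot, each with a path of our own that joins its two ends.

Now to geometry. The single bond that breaks is N6-C8. How far is it stretched at the saddle point? Among the relatives, the upper end of the spread is marked by a 90th-percentile N6-C8 length of 1.93 Å at the transition states of the class. Turned toward our molecule, the class card's estimate of 1.84 Å for N6-C8 at the transition state, made without this reaction, came out 0.08 Å too long. The optimised saddle point of this reaction itself has N6-C8 measuring 1.76 Å at the transition state, and the transition state is early. The reacting atoms there form a ring of three atoms, the same N6, C8 and C9 that we started from.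

Only now do we need energies, and a convention goes in front of them: energies are given in electronic energy at ωB97M-V/def2-TZVP//B3LYP-D3(BJ)/def2-SVP in the gas phase, unless something else is named, and a barrier is counted from the minimum at the reactant end of the path.

How high do the relatives stand? The anchor is a median barrier of the class of 10.2 kcal/mol in electronic energy above the minimum at the reactant end of the path. The spread around it runs from a 10th-percentile barrier of the class of 7.0 kcal/mol to a 90th-percentile barrier of the class of 16.2 kcal/mol. Remember that this median is not this reaction's barrier; it is a place to start from.

What does that starting place give for our molecule? Here the class card's estimate of 10.2 kcal/mol for the barrier in electronic energy above the minimum at the reactant end of the path at ωB97M-V/def2-TZVP//B3LYP-D3(BJ)/def2-SVP in the gas phase, made without this reaction, came out 3.7 kcal/mol too high. How good is such an estimate over the counted reactions? The test of the card against itself yields a mean absolute error of 2.7 kcal/mol for the card's own estimate of the barrier in electronic energy (the median of the other members), each member left out in turn, and for 61% of the members the left-out estimate lies within two kcal/mol of the calculated barrier.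

What about the energy of reaction? The relatives show a median reaction energy of the class of -50.7 kcal/mol in electronic energy. For our own molecule the path between its two minima ends with a reaction energy of -97.1 kcal/mol in electronic energy between the minima at the two ends of the path at ωB97M-V/def2-TZVP//B3LYP-D3(BJ)/def2-SVP in the gas phase. And the number you asked about comes at the end: for the opening of this three-atom ring the calculation finds a 6.5 kcal/mol barrier in electronic energy above the minimum at the reactant end of the path at ωB97M-V/def2-TZVP//B3LYP-D3(BJ)/def2-SVP in the gas phase.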